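Start with the drawings, the one thing that needs no trust. In both reactions the partner is `O=C/[CH:2]=[CH:5]/Cl`, with an aldehyde group on C2 and a chlorine on C5. The diene is `[CH2:3]=[CH:1]/[CH:8]=[CH:7]\OC` in the methoxy member and `[CH2:3]=[CH:1]/[CH:8]=[CH:7]\Cl` in the chloro member. The one change is the group on C7, a methoxy group or a chlorine, and C7 is itself a reacting atom: it gains a bond. At the other end of the diene, C3 is a bare methylene. Two bonds form, C3-C5 and C7-C2, and they close a ring of six atoms. C1-C8 rises to a double bond, while C3-C1, C8-C7 and C5-C2 drop to a single bond.

What should swapping one group for the other do to the barrier? The forecaster reasoned that a methoxy group would be a strong donor and raise the highest occupied orbital of the diene. It reasoned that this should bring the transition state within easier reach. The forecaster thought that a chloro group would hardly activate the diene at all. It thought that the extra room a methoxy group needs would eat into part of that advantage. The forecaster expected the methoxy member to have the lower barrier, and it guessed a definite figure for the gap.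

Barriers are counted from the separated molecules; unless something else is named they are given in electronic energy, in the gas phase, at ωB97M-V/def2-TZVP//B3LYP-D3(BJ)/def2-SVP. The members are compared by their exo transition states, and the endo ones are left out. The blind forecast that the methoxy member would have the lower barrier holds: the barrier in electronic energy above the separated molecules at ωB97M-V/def2-TZVP//B3LYP-D3(BJ)/def2-SVP in the gas phase for the methoxy member, 19.6 kcal/mol, is lower than that for the chloro member, 27.3 kcal/mol. As for the size of the gap, the blind forecast of 4.0 kcal/mol for the gap by which the methoxy member would lie below the other, both barriers taken in electronic energy above the separated molecules at ωB97M-V/def2-TZVP//B3LYP-D3(BJ)/def2-SVP in the gas phase, came out 3.7 kcal/mol too small. From one member to the other, the calculation finds that the barrier in electronic energy above the separated molecules at ωB97M-V/def2-TZVP//B3LYP-D3(BJ)/def2-SVP in the gas phase of the chloro member lies 7.7 kcal/mol above that of the methoxy member.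

What has to be known next is the shape of each transition state, and the terms need fixing beforehand. Charges are IAO charges and bond orders are Wiberg bond orders in the IAO basis, at B3LYP-D3(BJ)/def2-SVP. The change sits on C7. How long is C7-C2 in each member? C7-C2 at the transition state of the chloro member, 2.63 Å, is shorter than that bond at the transition state of the methoxy member, 2.97 Å. And the other new bond, C3-C5? C3-C5 at the transition state of the chloro member, 2.01 Å, is longer than that bond at the transition state of the methoxy member, 1.94 Å. Which new bond is further along within each member? At the transition state of the methoxy member, C3-C5 is further along than C7-C2, and at the transition state of the chloro member, C7-C2 is less advanced than C3-C5. And the position on the path? The transition state is early in both members.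

What charge do the two ends of C7-C2 carry? The charge on C7 at the transition state of the chloro member, -0.13 e, is more negative than that at the transition state of the methoxy member, 0.12 e, and the charge on C2 at the transition state of the methoxy member, -0.25 e, is more negative than that at the transition state of the chloro member, -0.22 e. And on C3 and C5? The two members are about the same in the charge on C3 and the charge on C5, all at the transition state.

Where does each reaction end? In the calculation, the reaction energy in electronic energy between the separate, relaxed molecules of the two sides at ωB97M-V/def2-TZVP//B3LYP-D3(BJ)/def2-SVP in the gas phase for the chloro member, -46.1 kcal/mol, is lower than that for the methoxy member, -43.5 kcal/mol.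

Does the C3-C5 distance go along with the barrier in this pair?

In this pair the lower barrier in electronic energy above the separated molecules at ωB97M-V/def2-TZVP//B3LYP-D3(BJ)/def2-SVP in the gas phase goes with the shorter C3-C5 distance at the transition state.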